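What does it cost the trifluoromethyl radical to bond to this substrate? The calculation used OrbMol v2, a neural network potential.

The step as drawn is `CN1CCN(C(=O)c2ccc(Nc3nc(N[C@H]4CCCN(C(=O)[CH:7]=[CH2:2])C4)c4nc[nH]c4n3)cc2)CC1.F[C:3](F)F>>CN1CCN(C(=O)c2ccc(Nc3nc(N[C@H]4CCCN(C(=O)[CH:7][CH2:2][C:3](F)(F)F)C4)c4nc[nH]c4n3)cc2)CC1`.

The reaction is an addition of a carbon radical to the methylene end of an alkene that bears a carbonyl group.

Which bonds have to change? One bond forms, C2-C3, between the methylene carbon C2 of the substrate and the radical carbon C3. No bond breaks as drawn. C2-C7 drops to a single bond, and in the product C7 carries the unpaired electron.

Which groups stand on the reacting atoms? C3 bears three fluorine atoms. C2 bears two hydrogens. C7 bears one hydrogen and the carbonyl group, whose carbon is joined to a ring nitrogen. The rest of the substrate is drawn the same on both sides.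

How far apart are C2 and C3 at the saddle point, and how much has the alkene bond stretched there? The reactant side shows a C2-C7 distance of 1.32 Å at the reactant end of the path. The calculation has a C2-C3 distance of 2.38 Å at the transition state, beside a C2-C7 distance of 1.35 Å. The product side shows a C2-C3 distance of 1.51 Å at the product end of the path, beside a C2-C7 distance of 1.49 Å.

How high is the barrier? For the energies, gas-phase electronic energy is meant, and barriers count from the separated molecules, unless said otherwise. The step has a barrier that comes to 0.6 kcal/mol above the separated molecules. Only one starting conformer was followed. For this class the separated reactants are raised by four tenths of a kcal/mol to match DFT.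

What if the two molecules are taken as one pair in contact? Seen that way, the step has a barrier that comes to 3.6 kcal/mol above the complex of the two partners. In numbers, counted from the complex of the two partners the barrier is 3.0 kcal/mol higher than counted from the separated molecules.

Where do the two sides of the step lie? For the whole step there is a reaction energy that comes to -41.0 kcal/mol between the separate, relaxed molecules of the two sides. The potential imitates ωB97M-V/def2-TZVPD.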